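What kind of step is `COc1ccc([C:1]#[N+:4][N-:8]C)cc1.Br[C:2]#[CH:6]>>COc1ccc(-[c:1]2[n:4][n:8](C)[cH:6][c:2]2Br)cc1`, and how does its path run?

As drawn, from left to right, this step is a 1,3-dipolar cycloaddition of a nitrile imine to an alkyne.

Let us begin at the reactant end of the path and read the two partners as drawn. The nitrile imine is `COc1ccc([C:1]#[N+:4][N-:8]C)cc1`. Its C1 carries a benzene ring with a methoxy group at the para position, and C1 is joined by a triple bond to N4. N4 bears a formal positive charge. N8, joined to N4, bears a formal negative charge and a methyl group. C1 and N8 are the two ends of a chain of three atoms, with N4 in the middle. The alkyne is `Br[C:2]#[CH:6]`. Its C2 carries the bromine atom, its C6 carries a hydrogen atom, and a triple bond joins C2 to C6.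

Now compare the right-hand side of the arrow, `COc1ccc(-[c:1]2[n:4][n:8](C)[cH:6][c:2]2Br)cc1`. That molecule holds a five-membered ring with two neighbouring nitrogen atoms. The benzene ring stays on C1, the methyl group on N8, the bromine on C2 and the hydrogen on C6. Two bonds form, C1-C2 and N8-C6, and each joins an end of the nitrile imine to an end of the alkyne. In the ring, N4 stands between C1 and N8. These are the two bonds to watch along the path.

A word on the numbers comes next. Barriers are counted from the complex of the two partners; unless something else is named they are given in electronic energy, in the gas phase, at B3LYP-D3(BJ)/def2-SVP. Bond orders are Wiberg bond orders in the IAO basis and charges are IAO charges.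

Keep your eye on C1 and C2, and on N8 and C6. In the calculation, at 1% of the stretch of the path in which the bonds change the electronic energy at B3LYP-D3(BJ)/def2-SVP in the gas phase is 8.6 kcal/mol above the complex of the two partners, with C1-C2 at 2.67 Å (bond order 0.07), N8-C6 at 2.57 Å (0.08).

Where does the transition state lie? The transition state comes at 19% of the stretch of the path in which the bonds change.

And how high does it stand? The calculation gives a barrier of 10.6 kcal/mol in electronic energy above the complex of the two partners at B3LYP-D3(BJ)/def2-SVP in the gas phase. Beside it stands a barrier of 11.8 kcal/mol in electronic energy above the complex of the two partners at ωB97M-V/def2-TZVP//B3LYP-D3(BJ)/def2-SVP in the gas phase.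

How far have the two forming bonds come at that point? The two forming bonds have made 14% of their change in bond order at the transition state, on average: by that measure (under 40% early, over 60% late) it is early; where it lies on the way, in per cent of the stretch, is another measure. The path runs in one stage.

Now look again at the same four atoms, C1, C2, N8 and C6. At 75% of the stretch of the path in which the bonds change the electronic energy at B3LYP-D3(BJ)/def2-SVP in the gas phase is 50.9 kcal/mol below the complex of the two partners, with C1-C2 at 1.67 Å (bond order 1.00), N8-C6 at 1.75 Å (0.92). At 75% of that stretch the path is not yet at its end: the energy there lies 56.7 kcal/mol above the minimum at the product end of the path. The step has a reaction energy of -107.6 kcal/mol in electronic energy between the minima at the two ends of the path at B3LYP-D3(BJ)/def2-SVP in the gas phase.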